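Which groups stand at the reacting atoms of `C[C:1](C)=[CH:7]/[C:4](N)=[CH:8]/N>>C[C:1]1(C)[CH:7]=[C:4](N)[CH:8]1N`? C1 carries two methyl groups, C7 one hydrogen, C4 an amino group, and C8 one hydrogen and a second amino group.

A carbon-carbon bond forms, a carbon-carbon single bond becomes a double bond and two carbon-carbon double bonds become single bonds: this pattern the step shares with the other members of its class, steps that start from one molecule, all from a public data set, all recomputed at one level. For the class it counts which bonds change and which of them share an atom, nothing else in the molecule; no member has more than 10 non-hydrogen atoms.

What is the reactant? `C[C:1](C)=[CH:7]/[C:4](N)=[CH:8]/N` is an open-chain diene with eight non-hydrogen atoms, six carbons and two nitrogens. Its double bonds are C1-C7 and C4-C8, and the single bond C4-C7 joins them. C1 and C8 are the ends of the diene unit, C7 and C4 its inner atoms. Both amino groups stand on the double bond C4-C8, and both methyl groups stand on the same carbon of the double bond C1-C7.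

Which bonds change? C1-C8 forms, a new bond between the two ends of the diene unit. C4-C8 drops to a single bond, C1-C7 drops to a single bond, and C4-C7 rises to a double bond.

What is new in the product? `C[C:1]1(C)[CH:7]=[C:4](N)[CH:8]1N` is a cyclobutene, closed by C1-C8. C1 is now a saturated ring carbon with four carbon neighbours, C8 a saturated ring carbon bonded to nitrogen, and C4 and C7 are the two alkene carbons of the ring.

In this class one molecule passes through the saddle point; its barriers here are measured from the minimum at the reactant end of the path, at B3LYP-D3(BJ)/def2-SVP, gas phase, on that level's own geometries and harmonic frequencies. To the electronic barrier is added the change in zero-point energy, the energy that a molecule's vibrations keep even at absolute zero. This step's barrier is 35.2 kcal/mol in electronic energy and 34.0 kcal/mol with zero-point energy: a correction of -1.2 kcal/mol. 344 steps of the class are counted: their median correction is -1.3 kcal/mol, and four of five run from -1.8 kcal/mol to -0.8 kcal/mol; this step's correction lies inside that range. An estimate for a further step of the class: its electronic barrier with 1.3 kcal/mol taken off, give or take 0.5 kcal/mol; at least four counted steps in five bear that out. What the median correction gives here, 33.9 kcal/mol, misses the computed 34.0 kcal/mol by 0.1 kcal/mol: inside the margin.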